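The reaction `C[C-:9]([CH:7]=[CH2:3])[N+:8]#[C:2]c1ccc(Br)cc1>>C[C:9]1=[CH:7][CH2:3][C:2](c2ccc(Br)cc2)=[N:8]1` starts from an open chain of five atoms: C2, N8, C9, C7 and C3. At one end, C2 carries a para-bromophenyl group and is triply bonded to N8, which bears the formal positive charge. Next to N8 stands C9, which bears the formal negative charge and carries a methyl group as well as the vinyl group made up of C7 and the terminal methylene carbon C3. The new bond joins the two ends of the chain: C2-C3 forms. C9-C7 rises to a double bond, C7-C3 drops to a single bond, and C2-N8 drops from a triple to a double bond. The drawn product contains a five-membered ring with one nitrogen atom.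

As drawn, from left to right, this step is a 1,5-electrocyclisation of a C-vinyl nitrile ylide.

The saddle point and the minima on both sides were optimised at B3LYP-D3(BJ)/def2-SVP in gas phase. Single points at B3LYP-D3(BJ)/6-31G(d) and PBE0-D3(BJ)/def2-SVP were then taken on those structures. How high is the barrier to closing C2-C3 at each of these levels, and how far do the numbers differ? What is the energy of the ring relative to the open chain?

Unless something else is named, an energy here is an electronic energy at B3LYP-D3(BJ)/def2-SVP in the gas phase and a barrier is counted from the reactant at its lowest located minimum. One shift concerns the basis set alone: going from B3LYP-D3(BJ)/def2-SVP to B3LYP-D3(BJ)/6-31G(d)//B3LYP-D3(BJ)/def2-SVP, in electronic energy in the gas phase, lowers the barrier, counted from the reactant at its lowest located minimum, by 1.3 kcal/mol. The other replaces the functional and keeps the basis set: going from B3LYP-D3(BJ)/def2-SVP to PBE0-D3(BJ)/def2-SVP//B3LYP-D3(BJ)/def2-SVP, in electronic energy in the gas phase, moves the barrier, counted from the reactant at its lowest located minimum, by 0.7 kcal/mol: the two values count as about the same.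

Now the barriers themselves, in the same order. The starting point for closing the ring is an 11.6 kcal/mol barrier above the reactant at its lowest located minimum, in electronic energy at B3LYP-D3(BJ)/def2-SVP in the gas phase. The change of basis set gives a 10.3 kcal/mol barrier above the reactant at its lowest located minimum, in electronic energy at B3LYP-D3(BJ)/6-31G(d)//B3LYP-D3(BJ)/def2-SVP in the gas phase. With the changed functional the calculation has a 10.9 kcal/mol barrier above the reactant at its lowest located minimum, in electronic energy at PBE0-D3(BJ)/def2-SVP//B3LYP-D3(BJ)/def2-SVP in the gas phase.

At the other end of the path stands the closed ring. For this end the calculation has a reaction energy that comes to -44.1 kcal/mol between the reactant and the product, each at its lowest located minimum, in electronic energy at B3LYP-D3(BJ)/def2-SVP in the gas phase. The change of basis set yields a reaction energy that comes to -46.3 kcal/mol between the reactant and the product, each at its lowest located minimum, in electronic energy at B3LYP-D3(BJ)/6-31G(d)//B3LYP-D3(BJ)/def2-SVP in the gas phase. The change of functional yields a reaction energy that comes to -50.8 kcal/mol between the reactant and the product, each at its lowest located minimum, in electronic energy at PBE0-D3(BJ)/def2-SVP//B3LYP-D3(BJ)/def2-SVP in the gas phase.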